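`CCC[C:6]1=[C:5](OC)[CH2:8][C:3](=O)[O:2][CH2:4]1`

Both reactions start from the same six-membered ring, with the same methoxy group on C5, and both take it apart along the same bonds. For the propyl member the step is `CCC[C:6]1=[C:5](OC)[CH2:8][C:3](=O)[O:2][CH2:4]1>>CCC[C:6]([C:5](OC)=[CH2:8])=[CH2:4].O=[C:3]=[O:2]`. C8-C3 breaks and C4-O2 breaks. O2-C3 rises to a double bond in the carbon dioxide that leaves, C8-C5 and C6-C4 each rise to a double bond, and C5-C6 drops to a single bond. What remains is a diene.

One thing differs: the group on C6. The propyl member is `CCC[C:6]1=[C:5](OC)[CH2:8][C:3](=O)[O:2][CH2:4]1`, and the methoxycarbonyloxy member is `COC(=O)O[C:6]1=[C:5](OC)[CH2:8][C:3](=O)[O:2][CH2:4]1`. C6 breaks no bond of its own, yet the group stands on a reacting atom: both ring bonds of C6 change order, and its neighbour C4 is the carbon that loses O2.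

What has to be known before anything can be said about this change? Does it touch the barrier, and in which direction? Does it alter the balance between the two breaking bonds? Does it touch the energy of the whole step?

Start with the barrier. Unless something else is named, an energy here is an electronic energy at ωB97M-V/def2-TZVP on geometries from B3LYP-D3(BJ)/def2-SVP in the gas phase, and a barrier is counted from the reactant at its lowest located minimum. From the propyl member to the methoxycarbonyloxy member the barrier in electronic energy above the reactant at its lowest located minimum at ωB97M-V/def2-TZVP//B3LYP-D3(BJ)/def2-SVP in the gas phase goes up by 3.3 kcal/mol, from 33.6 kcal/mol to 36.9 kcal/mol.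

That settles the height, and it leaves the structures at the top still to be examined. Bond orders are Wiberg bond orders in the IAO basis, at B3LYP-D3(BJ)/def2-SVP. The group stands on C6, and C6 is bonded to C4. Which bond has come further at the saddle point, C4-O2 or C8-C3? At the transition state of the propyl member, C4-O2 is further along than C8-C3. And with the methoxycarbonyloxy group on C6? At the transition state of the methoxycarbonyloxy member, C8-C3 is less advanced than C4-O2.

Those are orderings within each member. What do the distances and the evenness of the bond changes show when the members are set side by side? The two members are about the same in the C8-C3 distance, the C4-O2 distance, the mean share of their change in bond order that the two breaking bonds have made and the synchronicity, all at the transition state. Where on the path does each saddle point stand? The transition state is central in both members.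

Where does the step end? The reaction energy in electronic energy between the separate, relaxed molecules of the two sides at ωB97M-V/def2-TZVP//B3LYP-D3(BJ)/def2-SVP in the gas phase for the propyl member, -0.8 kcal/mol, and that for the methoxycarbonyloxy member, -1.1 kcal/mol, are about the same.

One check remains: what do the barriers look like at the level of the geometries themselves? The barrier in electronic energy above the reactant at its lowest located minimum at B3LYP-D3(BJ)/def2-SVP in the gas phase for the methoxycarbonyloxy member, 32.4 kcal/mol, is higher than that for the propyl member, 29.4 kcal/mol.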